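What stands on each side of this step, and which bonds between its named atoms are new or gone? In the reaction as drawn, `CC(C)(C)[S@@H+:5][Si-:2](C)C>>CC(C)(C)[S:5][SiH:2](C)C`, a tert-butyl group sits on S5 and two methyl groups sit on Si2. The step drawn here, read from left to right, is a shift of a hydrogen from sulfur to silicon in the Lewis adduct of a silylene with a single thiol molecule, the second half of the insertion into the S-H bond, computed in the gas phase. The reactant, `C[Si-:2](C)[SH+:5]C(C)(C)C`, is one molecule with two formal charges: plus on S5 and minus on Si2. S5 carries three bonds there, to the tert-butyl carbon, to Si2 and to H5, and Si2 has three bonds as well. The product, `C[SiH:2](C)[S:5]C(C)(C)C`, is also one molecule, and no atom in it bears a formal charge. On the way to the product side the new bond Si2-H5 forms and S5-H5 breaks. H5 is the one hydrogen on S5 in the reactant and the one hydrogen on Si2 in the product. As drawn, S5 has two bonds in the product and Si2 has four. The class is one in which one molecule becomes another; the level is B3LYP-D3(BJ)/def2-SVP in the gas phase, for geometries and harmonic frequencies too; each reaction energy is the difference between the reactant and the product, each at its lowest located minimum: what the product side has, less what the reactant side has. This step's reaction energy: -50.2 kcal/mol in electronic energy, -49.4 kcal/mol with zero-point energy; the correction is +0.8 kcal/mol. Every vibration keeps some energy even at absolute zero, its zero-point energy, and the correction is the change of that energy; as many molecules leave as entered, and what changes is how stiff the vibrations are. Over all 17,607 computed steps in which one molecule becomes another, whatever their class, none larger than 26 non-hydrogen atoms, 0.0 kcal/mol is the median correction, and from -0.9 kcal/mol to +1.9 kcal/mol lie four in five; for any such step of a class not counted here the rule by the count of molecules lets the electronic reaction energy stand as the estimate; margin 1.9 kcal/mol. Taken by itself, this class has 141 counted steps with a median correction of +0.8 kcal/mol, and +0.7 kcal/mol to +1.0 kcal/mol holds four in five; this step's own correction lies inside that range. Knowing the class sharpens the estimate: add 0.8 kcal/mol to the electronic reaction energy of a further step to reach the one with zero-point energy, margin 0.2 kcal/mol, and at least four in five of the counted corrections lie that near the median; the two margins come from how far the corrections scatter; the error of the level itself is in neither. Here the rule by the count of molecules leaves -50.2 kcal/mol as it stands, and the calculation gives -49.4 kcal/mol: a gap of 0.8 kcal/mol, inside that rule's margin of 1.9 kcal/mol. With the class's median, -50.2 kcal/mol plus 0.8 kcal/mol, the estimate for this step, -49.4 kcal/mol, meets the computed value to the tenth; of the two the class's rule lands nearer.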